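Look at the drawn structures before anything else. The reactant is `C[C@H:5](O)[C:6](=O)/[C:8](O)=[CH:2]/O`, the product `C[C@H:5](O)[C@@H:2](O)[C:8](O)=[C:6]=O`. C5 carries a methyl group, a hydroxyl group and a hydrogen. In the reactant it is bonded to C6, the ketone carbon. C6 is bonded to C8, which carries a hydroxyl group, and C8 is doubly bonded to C2, which carries a hydroxyl group and a hydrogen.

Which bonds have to change? C5-C6 breaks and C5-C2 forms. In the product C5 sits on C2. C6-C8 rises to a double bond, and C8-C2 drops to a single bond. In the product C6 has only two neighbours, C8 and its oxygen, each drawn with a double bond. The four reacting atoms C5, C6, C8 and C2 make a ring of four at the saddle point.

What would you expect from the structures alone? A forecaster who saw no numbers reasoned that a saturated carbon shifting over a three-carbon unit should find the geometry awkward, and it reasoned that the electronic demands of such a shift should be unfavourable too. The forecaster thought that the product would be less stable than the reactant, so it expected no help for the barrier from that side. The forecaster argued that the hydroxyl group on C5 should support some positive character there, and that the C6 fragment could take up electrons. The forecaster concluded that the breaking bond would be further along than the forming one. It expected both distances at the saddle point to be long.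

Now the saddle point itself. How long are the two bonds to C5 there? The calculation gives this comparison: C5-C2 at the transition state, 2.29 Å, is longer than C5-C6, 2.18 Å. On the forming bond: the blind forecast of 2.25 Å for C5-C2 at the transition state came out 0.04 Å too short, which counts as a hit. On the breaking bond: the forecast of 2.12 Å for C5-C6 came out 0.06 Å too short, which counts as a hit.

How far has each bond come? You need a convention for that: by bond order is meant the Wiberg bond order in the IAO basis, by charge the IAO charge, at B3LYP-D3(BJ)/def2-SVP on the data set's geometries. The calculation gives C5-C2 with a bond order of 0.31 at the transition state and C5-C6 with a bond order of 0.36. In shares of the change: C5-C2 stands at 32% of its change in bond order, and C5-C6 stands at 62% of its change in bond order. On the two changing bonds: the blind forecast that C5-C6 would be further along than C5-C2 at the transition state has the numbers leaning in its favour: they put C5-C6 ahead, though not by enough on every measure for a firm call. For the ring as a whole the calculation gives a synchronicity of 0.69 at the transition state. Where does the saddle point stand between the two sides? By the calculation, the transition state is central.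

What about the positive character on C5? The calculation gives a charge of -0.03 e on C5 at the transition state, beside a charge of 0.33 e on C6 and a charge of 0.16 e on C2.

Only now the energies, and you need to know how they are counted: what follows is electronic energy at B3LYP-D3/TZVP in the gas phase wherever nothing else is named, with each barrier counted from the reactant as the data set optimised it on its own. The RGD1 data set gives the energies, at B3LYP-D3/TZVP; ours, on the set's geometries, are the bond orders and charges, at B3LYP-D3(BJ)/def2-SVP; the set assigned the saddle point to this reaction with a trained classifier, and it reports no path followed from it at a DFT level. How high is the hill? The calculation gives a barrier of 82.6 kcal/mol in electronic energy at B3LYP-D3/TZVP in the gas phase (above the reactant as the data set optimised it on its own). On the barrier: the blind forecast of 45.0 kcal/mol for the barrier in electronic energy at B3LYP-D3/TZVP in the gas phase (above the reactant as the data set optimised it on its own) came out 37.6 kcal/mol too low. How do the two sides compare? The calculation gives a reaction energy of 19.9 kcal/mol in electronic energy at B3LYP-D3/TZVP in the gas phase (between the molecules of the two sides, each as the data set optimised it on its own). For the way back from the product it gives a reverse barrier of 62.8 kcal/mol in electronic energy at B3LYP-D3/TZVP in the gas phase (above the product as the data set optimised it on its own).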